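Let us put the whole step on the board: `C=C/C=C/[c:9]1o[cH:8][cH:2][cH:7]1.FC(F)C[CH:3]=[O:6]>>C=C/C=C/[C@@:9]12O[C@@H:8]([CH:2]=[CH:7]1)[C@H:3](CC(F)F)[O:6]2`. The left-hand partner has a five-membered ring with one oxygen in it. C9, next to that oxygen, carries the open chain with its two carbon-carbon double bonds, and C8, on the other side of the oxygen, carries only hydrogen. In the right-hand partner C3 carries hydrogen, the doubly bonded O6 and a methylene group that leads on to a carbon with two fluorines. As drawn, from left to right, this step is a hetero-Diels-Alder reaction of a diene with a heterodienophile. Reading across the arrow, C8-C3 forms and C9-O6 forms. C3-O6 drops to a single bond, C8-C2 and C7-C9 each drop to a single bond, and C2-C7 rises to a double bond. In the calculation the saddle point is exo, and C9, C7, C2, C8, C3 and O6 stand in a ring of six atoms. Now our questions: how high is that saddle point, from which zero do we count it, and how does the number change with the level and the medium?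

For the numbers, what follows is electronic energy at ωB97M-V/def2-TZVP on geometries from B3LYP-D3(BJ)/def2-SVP in the gas phase, with each barrier counted from the separated molecules, wherever nothing else is named. The calculation gives the step a barrier that comes to 22.7 kcal/mol above the separated molecules, in electronic energy at ωB97M-V/def2-TZVP//B3LYP-D3(BJ)/def2-SVP in the gas phase. The same saddle point also carries a barrier that comes to 26.3 kcal/mol above the complex of the two partners, in electronic energy at ωB97M-V/def2-TZVP//B3LYP-D3(BJ)/def2-SVP in the gas phase. How far apart do the two zeros lie at the level of the geometries? Counted from the complex of the two partners the barrier in electronic energy at B3LYP-D3(BJ)/def2-SVP in the gas phase is 6.1 kcal/mol higher than counted from the separated molecules. The depth of the complex is no sharp number here: in a double-zeta basis close partners borrow each other's basis functions, and that lowers both the complex and the transition state by a few kcal/mol against the separated molecules.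

Next we turn to the level of theory. Keeping the structures of the saddle point and of the minima on both sides as B3LYP-D3(BJ)/def2-SVP gave them, the barrier in electronic energy above the separated molecules in the gas phase is 21.6 kcal/mol at B3LYP-D3(BJ)/def2-SVP, 20.9 kcal/mol at M06-2X/6-31G(d), 25.4 kcal/mol at M06-2X/def2-TZVP, 22.2 kcal/mol at ωB97X-D/def2-SVP and 22.7 kcal/mol at ωB97M-V/def2-TZVP. We take the levels one at a time. With B3LYP-D3(BJ)/def2-SVP as the reference, M06-2X/6-31G(d)//B3LYP-D3(BJ)/def2-SVP moves the barrier, counted from the separated molecules, by no more than 0.7 kcal/mol, in electronic energy in the gas phase: the two values count as about the same. The same functional in the other basis comes next. With B3LYP-D3(BJ)/def2-SVP as the reference, M06-2X/def2-TZVP//B3LYP-D3(BJ)/def2-SVP gives a barrier, counted from the separated molecules, that is 3.8 kcal/mol higher, in electronic energy in the gas phase. A third comparison keeps the basis of the reference. With B3LYP-D3(BJ)/def2-SVP as the reference, ωB97X-D/def2-SVP//B3LYP-D3(BJ)/def2-SVP moves the barrier, counted from the separated molecules, by no more than 0.6 kcal/mol, in electronic energy in the gas phase: the two values count as about the same.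

What does a continuum around the molecules do? Two models of one solvent come first. At B3LYP-D3(BJ)/def2-SVP, in electronic energy, a conductor-like polarizable continuum model of toluene in place of the gas phase moves the barrier, counted from the separated molecules, by 0.2 kcal/mol: the two values count as about the same; at B3LYP-D3(BJ)/def2-SVP, in electronic energy, the SMD (solvation model based on density) continuum model of toluene in place of the gas phase moves the barrier, counted from the separated molecules, by 0.6 kcal/mol: the two values count as about the same. The same pair of models for the second solvent comes next. At B3LYP-D3(BJ)/def2-SVP, in electronic energy, a conductor-like polarizable continuum model of acetonitrile in place of the gas phase moves the barrier, counted from the separated molecules, by 0.3 kcal/mol: the two values count as about the same; at B3LYP-D3(BJ)/def2-SVP, in electronic energy, the SMD (solvation model based on density) continuum model of acetonitrile in place of the gas phase moves the barrier, counted from the separated molecules, by 0.7 kcal/mol: the two values count as about the same.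

That leaves the product, with its two new bonds in place. The step has a 15.3 kcal/mol reaction energy between the minima at the two ends of the path, in electronic energy at B3LYP-D3(BJ)/def2-SVP in the gas phase. The step has a 6.2 kcal/mol reaction energy between the minima at the two ends of the path, in electronic energy at ωB97M-V/def2-TZVP//B3LYP-D3(BJ)/def2-SVP in the gas phase.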